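At the reactant end of the path stands an open chain, and the step as drawn runs `COc1cccc([C:5]#[N+:8][N-:6]/[CH:1]=[N:3]/C)c1>>COc1cccc(-[c:5]2[n:3](C)[cH:1][n:6][n:8]2)c1`. As drawn, from left to right, this step is a ring closure of an N-imidoyl nitrile imine to a 4H-1,2,4-triazole.

Read the chain of the reactant from the aryl end. The benzene ring, with its methoxy group, carries C5. C5 is joined to N8 by a triple bond, and N8 bears a formal positive charge. N8 is joined to N6, which bears a formal negative charge. N6 is joined to C1 by a single bond. C1 carries one hydrogen and is joined to N3 by a double bond. N3 bears the methyl group and ends the chain.

The product has a five-membered ring and carries neither of the two formal charges. The members of this ring, going round, are C5, N8, N6, C1 and N3. The new bond is C5-N3, which joins the two ends of the chain. In the drawn product, N6-C1 rises to a double bond, C5-N8 drops to a double bond and C1-N3 drops to a single bond. C5-N8 stands in the ring, the aryl group remains on C5, and the methyl group remains on N3.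

Energies and bond orders along the path come next. The level is B3LYP-D3(BJ)/def2-SVP in the gas phase, the energies are given in electronic energy and a barrier is counted from the minimum at the reactant end of the path, unless something else is named. The bond orders are of Wiberg's kind, in the IAO basis and the charges are IAO charges.

How high is the barrier on the way from this open chain to the ring? The calculation finds a barrier of 6.1 kcal/mol at B3LYP-D3(BJ)/def2-SVP in the gas phase, in electronic energy, above the minimum at the reactant end of the path. Beside it stands a barrier of 4.8 kcal/mol at ωB97M-V/def2-TZVP//B3LYP-D3(BJ)/def2-SVP in the gas phase, in electronic energy, above the minimum at the reactant end of the path.

Where on the path does the transition state lie? The transition state comes at 18% of the stretch of the path in which the bonds change. There the bond to look at is C5-N3: 18% of the way along the stretch of the path in which the bonds change, the electronic energy at B3LYP-D3(BJ)/def2-SVP in the gas phase lies 6.1 kcal/mol above the minimum at the reactant end of the path; C5-N3 measures 2.44 Å (bond order 0.20).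

Is this transition state early or late? Early or late is judged here by the bond order: the forming bond has come 12% of its way at the transition state (early under 40%, late over 60%), which makes it early; the place on the way, in per cent of the stretch, is a second measure.

The path runs in one stage. At which place does C5-N3 reach the middle of its change? C5-N3 reaches half of its change at 56% of the stretch of the path in which the bonds change.

Towards the close of the stretch, the atoms to watch are once more C5 and N3: 98% of the way along the stretch of the path in which the bonds change, the electronic energy at B3LYP-D3(BJ)/def2-SVP in the gas phase lies 35.7 kcal/mol below the minimum at the reactant end of the path; C5-N3 measures 1.47 Å (bond order 1.12). At 98% of that stretch the path is not yet at its end: the energy there lies 15.2 kcal/mol above the minimum at the product end of the path. The calculation assigns the step a -50.9 kcal/mol reaction energy at B3LYP-D3(BJ)/def2-SVP in the gas phase, in electronic energy, between the minima at the two ends of the path. On the same geometries the more reliable ωB97M-V/def2-TZVP gives this step a reaction energy of -59.4 kcal/mol.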